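`O=[S@@:6]1[O:5][CH2:1][CH:2]=[CH:7][C@@H:4]1c1c(F)c(F)c(F)c(F)c1F`

What does swapping one aryl group on C4 do to the barrier for losing sulfur dioxide from this ring? You have two reactants in front of you, `O=[S@@:6]1[O:5][CH2:1][CH:2]=[CH:7][C@@H:4]1c1c(F)c(F)c(F)c(F)c1F` and `CC(=O)c1ccc([C@@H:4]2[CH:7]=[CH:2][CH2:1][O:5][S@@:6]2=O)cc1`. Walk round the ring in either of them and you meet S6, O5, C1, C2, C7 and C4: six atoms, with a double bond between C2 and C7. Here is the step, drawn for the first of the pair: `O=[S@@:6]1[O:5][CH2:1][CH:2]=[CH:7][C@@H:4]1c1c(F)c(F)c(F)c(F)c1F>>O=[S:6]=[O:5].Fc1c(F)c(F)c(/[CH:4]=[CH:7]\[CH:2]=[CH2:1])c(F)c1F`. C4-S6 breaks, C1-O5 breaks, and sulfur dioxide leaves a diene behind.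

What has changed between the two reactions? One group: pentafluorophenyl in one member, 4-acetylphenyl in the other. And where does it sit? Directly on C4, an atom that loses a bond. The other breaking bond, C1-O5, does not touch C4.

You can now put the open questions yourself. Does the barrier respond to the group? Does C4-S6 reach a different length at the transition state? Does C1-O5 respond at all?

Take the barrier. Energies are given in electronic energy at ωB97M-V/def2-TZVP//B3LYP-D3(BJ)/def2-SVP in the gas phase, unless something else is named, and a barrier is counted from the reactant at its lowest located minimum. In the calculation, going from the 4-acetylphenyl member to the pentafluorophenyl member lowers the barrier in electronic energy above the reactant at its lowest located minimum at ωB97M-V/def2-TZVP//B3LYP-D3(BJ)/def2-SVP in the gas phase by 2.4 kcal/mol, from 31.7 kcal/mol to 29.3 kcal/mol.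

Now stand at each saddle point, where the reacting atoms form a ring of six, exo in both members. You need one convention for what comes next: by bond order is meant the Wiberg bond order in the IAO basis, by charge the IAO charge, at B3LYP-D3(BJ)/def2-SVP.

Which bond do you ask about now? C4-S6, the bond on the atom that carries the group. The optimised structures show a C4-S6 distance of 2.60 Å at the transition state of the pentafluorophenyl member and a C4-S6 distance of 2.57 Å at the transition state of the 4-acetylphenyl member.

What about C1-O5, and the charges on the reacting atoms? The two members are about the same in the C1-O5 distance, the charge on C4, the charge on C1, the charge on O5 and the charge on S6, all at the transition state.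

Where on the path does each saddle point stand? The transition state is central in both members.

And where does the step end, once sulfur dioxide and the diene have parted? The reaction energy in electronic energy between the separate, relaxed molecules of the two sides at ωB97M-V/def2-TZVP//B3LYP-D3(BJ)/def2-SVP in the gas phase for the pentafluorophenyl member, 6.4 kcal/mol, is lower than that for the 4-acetylphenyl member, 8.7 kcal/mol.

Take one last look at the barriers, this time from the geometry calculation itself: the barrier in electronic energy above the reactant at its lowest located minimum at B3LYP-D3(BJ)/def2-SVP in the gas phase for the pentafluorophenyl member, 19.2 kcal/mol, is lower than that for the 4-acetylphenyl member, 22.3 kcal/mol.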